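Which bonds have to be made and which broken in `O=S(=O)(c1ccccc1)[N:2]=[N+:9]=[N-:7].C[C:8]#[C:5]Br>>C[c:8]1[n:2](S(=O)(=O)c2ccccc2)[n:9][n:7][c:5]1Br`?

As drawn, from left to right, this step is a 1,3-dipolar cycloaddition of an azide to an alkyne.

Two bonds form, N2-C8 and N7-C5. The drawing marks none that breaks.

What are the two molecules? One is an azide, a chain of three nitrogen atoms in the order N2, N9, N7. N2 is joined to the sulfur of a benzenesulfonyl group, whose sulfur also bears two oxygen atoms and a phenyl ring. N9, the middle atom, carries a formal positive charge, and N7, the end atom, a formal negative charge. The other molecule is an alkyne with a triple bond between C8 and C5, a methyl group on C8 and a bromine atom on C5.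

Which atom meets which? N2, the nitrogen with the sulfonyl group, is joined to C8, the carbon with the methyl group. N7, the bare end of the azide, is joined to C5, the carbon with the bromine.

What is new in the product? It holds a five-membered ring of three nitrogen atoms and two carbon atoms, a triazole, and it is drawn with no formal charges. C8 and C5 are neighbours in that ring, and the triple bond of the alkyne is gone. N2 is now a ring nitrogen that bears the sulfonyl group, and N7 is a ring nitrogen that bears no group.

One level throughout, B3LYP-D3(BJ)/def2-SVP, gas phase, geometries and harmonic frequencies included; in this class two molecules meet at the saddle point; each barrier is taken from the separated molecules. To the electronic barrier is added the change in zero-point energy, the energy that a molecule's vibrations keep even at absolute zero. This step's barrier: 15.2 kcal/mol in electronic energy, 15.8 kcal/mol with zero-point energy; the correction is +0.6 kcal/mol. 177 steps counted for the class: a median correction of +0.7 kcal/mol, four in five between +0.5 kcal/mol and +0.9 kcal/mol; this step's correction lies inside that range. On a further step of the class add 0.7 kcal/mol to the electronic barrier and keep a margin of 0.2 kcal/mol: that held in at least four of five counted steps. Tried on this step: 15.2 kcal/mol and 0.7 kcal/mol add up to 15.9 kcal/mol; the calculation gives 15.8 kcal/mol: 0.1 kcal/mol off, inside the margin.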